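The reaction as drawn is `CC(C)/[CH:9]=[S+:2]/[O-:8].CC(=O)OC[C:1]#[C:5]C>>CC(=O)OC[C:1]1=[C:5](C)[C@H:9](C(C)C)[S:2][O:8]1`. On the first partner, C9 carries an isopropyl group and one hydrogen and is double-bonded to S2, which carries O8. On the second partner, the triple bond joins C5, which carries a methyl group, to C1, which carries an acetoxymethyl group. As drawn, from left to right, this step is a 1,3-dipolar cycloaddition of a sulfine (a thiocarbonyl oxide) to an alkyne. Two bonds form, C9-C5 and O8-C1. C9-S2 drops to a single bond, and the triple bond C1-C5 becomes a double bond. The product is a five-membered ring of C1, C5, C9, S2 and O8, with the isopropyl group on a new stereocentre at C9.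

The forecaster reasoned that neither substituent of the alkyne would conjugate strongly with the triple bond. The isopropyl group on C9 was thought to push the transition state later and higher than for an unsubstituted sulfine. The forecaster judged that electronic reorganisation in the polarizable sulfine should cost little, and that bending an alkyne substituted at both ends should dominate the barrier. For the overall change, the forecaster reasoned that trading an alkyne pi bond and a weak carbon-sulfur pi bond for two new sigma bonds should be strongly favourable. It expected the closing of the ring and the lost charge delocalization of the dipole to offset part of that gain.

To attach figures to the step, unless something else is named, an energy here is an electronic energy at ωB97M-V/def2-TZVP on geometries from B3LYP-D3(BJ)/def2-SVP in the gas phase, and a barrier is counted from the separated molecules. At the transition state the reacting atoms form a ring of five atoms, and the calculation places this saddle point at a barrier of 20.9 kcal/mol in electronic energy above the separated molecules at ωB97M-V/def2-TZVP//B3LYP-D3(BJ)/def2-SVP in the gas phase. On this height, the blind forecast of 24.0 kcal/mol for the barrier in electronic energy above the separated molecules at ωB97M-V/def2-TZVP//B3LYP-D3(BJ)/def2-SVP in the gas phase came out 3.1 kcal/mol too high.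

The same saddle point carries other numbers once the kind of energy changes. Zero-point energy brings a barrier of 22.0 kcal/mol in electronic energy with zero-point energy above the separated molecules at ωB97M-V/def2-TZVP//B3LYP-D3(BJ)/def2-SVP in the gas phase. Enthalpy comes next, with a barrier of 21.5 kcal/mol in enthalpy above the separated molecules at ωB97M-V/def2-TZVP//B3LYP-D3(BJ)/def2-SVP in the gas phase. Going from electronic energy to enthalpy at B3LYP-D3(BJ)/def2-SVP in the gas phase moves the barrier, counted from the separated molecules, by 0.6 kcal/mol, which counts as about the same. With free energy the figure becomes a barrier of 35.8 kcal/mol in free energy (harmonic, 1 atm) above the separated molecules at ωB97M-V/def2-TZVP//B3LYP-D3(BJ)/def2-SVP in the gas phase. Going from electronic energy to free energy (harmonic, 1 atm) at B3LYP-D3(BJ)/def2-SVP in the gas phase raises the barrier, counted from the separated molecules, by 14.9 kcal/mol.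

The treatment of low modes after Grimme gives each vibration an entropy between that of a harmonic oscillator and that of a free rotor, closer to the rotor the softer the vibration, while zero-point energy and enthalpy stay harmonic. This treatment yields a barrier of 36.4 kcal/mol in free energy (low modes after Grimme, 1 atm) above the separated molecules at ωB97M-V/def2-TZVP//B3LYP-D3(BJ)/def2-SVP in the gas phase. The standard state is the remaining choice, and the harmonic treatment there gives a barrier of 33.9 kcal/mol in free energy (harmonic, 1 M) above the separated molecules at ωB97M-V/def2-TZVP//B3LYP-D3(BJ)/def2-SVP in the gas phase. The low modes after Grimme, at that standard state, give a barrier of 34.5 kcal/mol in free energy (low modes after Grimme, 1 M) above the separated molecules at ωB97M-V/def2-TZVP//B3LYP-D3(BJ)/def2-SVP in the gas phase.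

Beyond the saddle point lies the ring. The step ends in a -49.8 kcal/mol reaction energy in electronic energy between the minima at the two ends of the path at ωB97M-V/def2-TZVP//B3LYP-D3(BJ)/def2-SVP in the gas phase. The same minima show a -59.5 kcal/mol reaction energy in electronic energy between the minima at the two ends of the path at B3LYP-D3(BJ)/def2-SVP in the gas phase. The overall balance stands at a -54.5 kcal/mol reaction energy in electronic energy between the separate, relaxed molecules of the two sides at ωB97M-V/def2-TZVP//B3LYP-D3(BJ)/def2-SVP in the gas phase. The blind forecast of -33.0 kcal/mol for the reaction energy in electronic energy between the separate, relaxed molecules of the two sides at ωB97M-V/def2-TZVP//B3LYP-D3(BJ)/def2-SVP in the gas phase came out 21.5 kcal/mol too high.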